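How far off was the forecast for this step, made from the structures alone?

Let us start with what the forecaster could see: the two structures, the bonds that change, the level, the medium and what was asked. It could see no number of the calculation. So look at the drawing as it did. The step as drawn runs `C/[N:9]=[N+:7](\C)[N-:8]C(=O)C(F)(F)F.C1[CH:6]=[CH:2]1>>C[N:9]1[N:7](C)[N:8](C(=O)C(F)(F)F)[C@H:2]2C[C@@H:6]12`. The step drawn here, read from left to right, is a 1,3-dipolar cycloaddition of an azimine to an alkene. Partner A is `C/[N:9]=[N+:7](\C)[N-:8]C(=O)C(F)(F)F`, which bears N7, N8 and N9, and partner B is `[CH:2]1=[CH:6]C1`, which bears C2 and C6.

Now read the atoms. In partner A, N7 is the middle nitrogen, with a methyl group and the formal positive charge. N9 carries the other methyl group, and N8 carries the formal negative charge and the trifluoroacetyl group. In partner B, C2 and C6 are the two carbons of the double bond, and a methylene group joins them in a three-membered ring. On the product side, N9-C6 and N8-C2 are the new bonds, and they close a ring of five atoms that shares C2 and C6 with the three-membered ring. N9-N7 drops to a single bond, and so does C6-C2.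

From this drawing the forecaster built its case. The forecaster reasoned that the double bond of partner B should bend at almost no cost. It expected the addition to run strongly downhill, so the barrier should be low. The forecaster expected an early transition state with long forming bonds. The two ends of partner A were the next matter. The forecaster reasoned that N9 should be the more nucleophilic end. It thought that the trifluoroacetyl group should make N8 a reluctant nucleophile. N9-C6 was expected to be the shorter of the two forming bonds, and N8-C2 would be the longer. The difference between them should be moderate.

Now let us turn to the calculation and take the items one at a time. The saddle point is the endo one: the reacting atoms form a ring of five atoms, and the methylene group of partner B points to the side of N7.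

The optimised structure has N9-C6 at 2.18 Å at the transition state; the forecast of 2.18 Å for N9-C6 came out exactly right, which counts as a hit. The other forming bond stands at the same saddle point as N8-C2 at 2.25 Å. The forecast of 2.38 Å for N8-C2 came out 0.13 Å too long, which counts as a hit. For scale, the finished ring shows N9-C6 at 1.44 Å at the product end of the path and N8-C2 at 1.45 Å.

Lengths alone leave open how far the bonding has come, and one convention goes with that question: by bond order is meant the Wiberg bond order in the IAO basis, by charge the IAO charge, at B3LYP-D3(BJ)/def2-SVP. The saddle point has N9-C6 with a bond order of 0.31 at the transition state and N8-C2 with a bond order of 0.26. Elsewhere among the reacting atoms it has N9-N7 with a bond order of 1.37, C6-C2 with a bond order of 1.56 and N7-N8 with a bond order of 1.23. Measured against the whole path, N9-C6 stands at 29% of its change in bond order, and N8-C2 stands at 25% of its change in bond order. On average the two forming bonds stand at 27% of their change in bond order. The blind forecast that the transition state would be early holds: the transition state is early.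

The energies remain, and they need their own convention: energies are given in electronic energy at ωB97M-V/def2-TZVP//B3LYP-D3(BJ)/def2-SVP in the gas phase, unless something else is named, and a barrier is counted from the separated molecules. The price of reaching the saddle point comes first. The electronic distortion energy of partner A at B3LYP-D3(BJ)/def2-SVP in the gas phase, 6.3 kcal/mol, is larger than that of partner B, 5.2 kcal/mol. Against that price stands an electronic interaction energy of -13.4 kcal/mol between the two distorted partners at the transition state at B3LYP-D3(BJ)/def2-SVP in the gas phase. Over the whole step the calculation has a -65.4 kcal/mol reaction energy in electronic energy between the separate, relaxed molecules of the two sides at ωB97M-V/def2-TZVP//B3LYP-D3(BJ)/def2-SVP in the gas phase. As for the climb itself, with the saddle point and the minima on both sides kept as optimised at B3LYP-D3(BJ)/def2-SVP, the barrier in electronic energy above the separated molecules in the gas phase comes to 2.4 kcal/mol at PBE0-D3(BJ)/def2-TZVP, 6.5 kcal/mol at ωB97X-D/def2-TZVP and 4.2 kcal/mol at ωB97M-V/def2-TZVP. The blind forecast of 11.0 kcal/mol for the barrier in electronic energy above the separated molecules at ωB97M-V/def2-TZVP//B3LYP-D3(BJ)/def2-SVP in the gas phase came out 6.8 kcal/mol too high.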